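Which bonds have to be broken and made, and between which labelled atoms, when the bicyclic reactant of `C[C@@]1(C2CC2)C[C@:1]2(C)[N:3]=[N:7][C@H:5]1[N:9]=[N:8]2>>C[C@@]1(C2CC2)C[C:1](C)=[N:3][N:7]=[CH:5]1.[N:9]#[N:8]` passes to its two products?

As drawn, from left to right, this step is a retro-Diels-Alder loss of dinitrogen from the bridged adduct of an azine and an alkene or allene.

The two bonds that break are C1-N8 and N9-C5. No bond on the product side joins a pair of atoms that were apart in the reactant; what is new there lies in the bonds between atoms already joined. C1-N3 rises to a double bond, and C5-N7 rises to a double bond, while N7-N3 drops to a single bond. N8-N9, a double bond in the reactant, is the triple bond of the small product, dinitrogen, `N#N`.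

The reactant, `C[C@@]1(C2CC2)C[C@:1]2(C)[N:3]=[N:7][C@H:5]1[N:9]=[N:8]2`, is a bicycle with three bridges of two atoms each. Two of these bridges are nitrogen-nitrogen double bonds, and the third is a methylene group joined to a quaternary carbon. The bridgehead carbons are C1 and C5: C1 carries a methyl group and C5 a hydrogen. The methylene group stands on C1, and the quaternary carbon, with its methyl and cyclopropyl groups, stands on C5.

The large product, `C[C:1]1=[N:3][N:7]=[CH:5][C@](C)(C2CC2)C1`, is a monocycle: a six-membered ring of two adjacent nitrogens and four carbons. C1 and C5 are stereocentres in the reactant; in this product each is the carbon of a carbon-nitrogen double bond and is no stereocentre.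

The class is one in which one molecule becomes two; the two reaction energies told here are taken between the separate, relaxed molecules of the two sides, as the product side's energy less the reactant side's; energies, geometries and harmonic frequencies alike come from B3LYP-D3(BJ)/def2-SVP, gas phase. This step has an electronic reaction energy of -33.4 kcal/mol; with zero-point energy it stands at -37.4 kcal/mol: a correction of -4.0 kcal/mol. Every vibration keeps some energy even at absolute zero, its zero-point energy; where one molecule splits, some of its vibrations turn into translation and rotation of the two parts, which takes from the product side's zero-point energy. Whatever the class, over 8,144 computed steps in which one molecule becomes two, the largest with 24 non-hydrogen atoms, the middle one of the corrections is -3.8 kcal/mol; four in five stay between -5.0 kcal/mol and -2.4 kcal/mol; for any such step of a class not counted here: take 3.8 kcal/mol off its electronic reaction energy; margin 1.4 kcal/mol. In this one class 538 steps are counted: median correction -4.1 kcal/mol, four fifths of them between -4.4 kcal/mol and -3.8 kcal/mol; this step's own correction lies inside that range. The finer rule puts the reaction energy with zero-point energy of a further step of the class at its electronic reaction energy less 4.1 kcal/mol, margin 0.3 kcal/mol, as far as that range reaches from the median; both margins are on the correction between the two kinds of energy, neither on the level's own error. On this step the coarser rule gives -37.2 kcal/mol against -37.4 kcal/mol computed: 0.2 kcal/mol apart, inside the coarser rule's margin of 1.4 kcal/mol. Worked with the class's median, -33.4 kcal/mol less 4.1 kcal/mol comes to -37.5 kcal/mol, 0.1 kcal/mol from the computed -37.4 kcal/mol, inside the class's margin of 0.3 kcal/mol; the nearer estimate is the class's.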